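An ethyl group on the ring nitrogen, and on either side of that nitrogen a ring methylene: that is what sits on and next to the reacting carbons in `CCN1CC=CC1`. The whole reaction, labelled: `CCN1[CH2:9][CH:5]=[CH:6][CH2:8]1>>CCn1[cH:9][cH:5][cH:6][cH:8]1.[H][H]`. As drawn, from left to right, this step is a loss of dihydrogen from a five-membered ring (a 1,4-elimination across the ring).

The starting molecule has a five-membered ring of one nitrogen and four carbons. C9 and C8 are the two methylene carbons, each bonded to the nitrogen, and each holds two hydrogens: H9 and a partner on C9, H8 and a partner on C8. C5 and C6 are the alkene carbons, with one hydrogen each, joined by the ring's one double bond. C5 is bonded to C9, and C6 to C8. The ring carbons carry hydrogens and nothing else, and the two sides of the ring carry the same groups. The ethyl group and the bonds to the nitrogen stay as drawn.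

Two carbon-hydrogen bonds break, H9-C9 and C8-H8, one on each side of the nitrogen. The two hydrogens end up bonded to each other: H9-H8 forms, and `[H][H]` leaves. In the carbon frame, C9-C5 rises to a double bond, C6-C8 rises to a double bond, and C5-C6 drops to a single bond. The other product, `CCn1[cH:9][cH:5][cH:6][cH:8]1`, is an ethyl-substituted pyrrole, in which C9 and C8 each bear one hydrogen where they bore two.

Gas phase, electronic energies, barriers from the reactant at its lowest located minimum; the geometries come from B3LYP-D3(BJ)/def2-SVP. 47.0 kcal/mol at B3LYP/def2-SVP, 45.5 kcal/mol at B3LYP-D3(BJ)/def2-SVP: this step's barrier moves by -1.5 kcal/mol between the two. In its class, 149 steps computed alike, the same change comes to -1.5 kcal/mol in the median and to between -2.1 kcal/mol and -0.9 kcal/mol in eight of ten: this step lies inside that span. In eight of ten or more of these steps the class's median, added to the barrier at B3LYP/def2-SVP, gave the barrier at B3LYP-D3(BJ)/def2-SVP to within 0.6 kcal/mol: on a next step of the class computed alike allow for that much. On this step itself 47.0 kcal/mol with the median added gives 45.5 kcal/mol, 0.0 kcal/mol from the 45.5 kcal/mol at B3LYP-D3(BJ)/def2-SVP: within that allowance.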